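`C[C:1](=[O:2])[CH:9]=[C:7]=[O:10].C1C[C:5](=[O:6])C1`

One group separates the two reactions: the group on C1 is methyl in one member and trifluoromethyl in the other. The methyl member is drawn in full as `C[C:1](=[O:2])[CH:9]=[C:7]=[O:10].C1C[C:5](=[O:6])C1>>C[C:1]1=[CH:9][C:7](=[O:10])[O:6][C:5]2(CCC2)[O:2]1`. The trifluoromethyl member starts from `[O:10]=[C:7]=[CH:9][C:1](=[O:2])C(F)(F)F` and meets the same four-membered ketone, `[O:6]=[C:5]1CCC1`, to give `[O:10]=[C:7]1[CH:9]=[C:1](C(F)(F)F)[O:2][C:5]2(CCC2)[O:6]1`. In both members two bonds form, O2-C5 and C7-O6, and a new ring closes across C1, C9, C7, O6, C5 and O2. C1 itself makes no new bond, but its bonds do change: O2-C1 drops to a single bond and C1-C9 rises to a double bond. At the far end of the chain, C9-C7 drops to a single bond, and in the ketone C5-O6 drops to a single bond. The group stands on an atom next to O2, one end of a new bond, and two bonds from C7, an end of the other.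

What does a change at this position do to the barrier? At the transition state, how long is the new bond near the group, how long the one further off, and what charge does O6 carry in each member?

For the energies, barriers are counted from the separated molecules; unless something else is named they are given in electronic energy, in the gas phase, at ωB97M-V/def2-TZVP//B3LYP-D3(BJ)/def2-SVP. In the calculation, from the trifluoromethyl member to the methyl member the barrier in electronic energy above the separated molecules at ωB97M-V/def2-TZVP//B3LYP-D3(BJ)/def2-SVP in the gas phase goes up by 2.2 kcal/mol, from 0.5 kcal/mol to 2.7 kcal/mol.

Now the transition states, one member beside the other. Charges are IAO charges and bond orders are Wiberg bond orders in the IAO basis, at B3LYP-D3(BJ)/def2-SVP. The group stands on C1, and O2 is bonded to C1. The bond to take up next is O2-C5. O2-C5 at the transition state of the methyl member, 2.22 Å, is shorter than that bond at the transition state of the trifluoromethyl member, 2.27 Å. The other new bond closes at C7, on O6 of the ketone. C7-O6 at the transition state of the methyl member, 1.92 Å, is longer than that bond at the transition state of the trifluoromethyl member, 1.84 Å.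

Within each member the two new bonds can then be set against each other. C7-O6 at the transition state of the trifluoromethyl member, 1.84 Å, is shorter than O2-C5, 2.27 Å, and C7-O6 is further along than O2-C5 at the transition state of the trifluoromethyl member. For the other member, O2-C5 at the transition state of the methyl member, 2.22 Å, is longer than C7-O6, 1.92 Å. As to position along the path, the transition state is early in both members.

On the reacting atoms, the two members are about the same in the charge on O2, the charge on C7 and the charge on C5, all at the transition state. O6 is the remaining atom to look at: the charge on O6 at the transition state of the methyl member, -0.36 e, is more negative than that at the transition state of the trifluoromethyl member, -0.33 e. Where the step ends comes next: the reaction energy in electronic energy between the separate, relaxed molecules of the two sides at ωB97M-V/def2-TZVP//B3LYP-D3(BJ)/def2-SVP in the gas phase for the trifluoromethyl member, -29.1 kcal/mol, and that for the methyl member, -29.5 kcal/mol, are about the same. A second set of barriers stands beside the first: the barrier in electronic energy above the separated molecules at B3LYP-D3(BJ)/def2-SVP in the gas phase for the trifluoromethyl member, -4.7 kcal/mol, is lower than that for the methyl member, -2.8 kcal/mol.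

Which distance at the transition state goes with the barrier in this pair?

In this pair the lower barrier in electronic energy above the separated molecules at ωB97M-V/def2-TZVP//B3LYP-D3(BJ)/def2-SVP in the gas phase goes with the shorter C7-O6 distance at the transition state.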